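`[CH:2]#[N+:5][O-:1].CCS(=O)(=O)[C:8]#[N:3]>>CCS(=O)(=O)[c:8]1[o:1][n:5][cH:2][n:3]1`

`FC(F)(F)[C:2]#[N+:5][O-:1].CCS(=O)(=O)[C:8]#[N:3]>>CCS(=O)(=O)[c:8]1[o:1][n:5][c:2](C(F)(F)F)[n:3]1`

One class holds both reactions shown: taken from left to right as drawn, either one is a 1,3-dipolar cycloaddition of a nitrile oxide to a cyano group.

One group separates the two reactions: on C2, the hydrogen member has a hydrogen atom where the trifluoromethyl member has a trifluoromethyl group. On the left-hand side of each stand two molecules. One is the nitrile oxide, a chain of C2, N5 and O1 with a triple bond between C2 and N5, a formal positive charge on N5 and a formal negative charge on O1. The other, identical in both members, carries the cyano group: C8 is triply bonded to N3 and singly bonded to the sulfur of an ethylsulfonyl group. On the right-hand side of each stands one molecule, with a five-membered ring running O1, N5, C2, N3, C8 and back to O1. Two bonds are new on that side: C2-N3 and O1-C8. No bond between the labelled atoms is gone outright; what is gone is the triple bond in C2-N5 and in N3-C8, each now a ring bond, and the two formal charges. The changed group sits directly on C2 on both sides: on the left-hand side on the carbon of the nitrile oxide, on the right-hand side on the ring carbon between N5 and N3.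

Right-hand side less left-hand side, taken between the separate, relaxed molecules of the two sides: that is either member's reaction energy; the reaction energies compared are electronic ones, from the single level B3LYP-D3(BJ)/def2-SVP; reaction energies are ranked with their signs, the more negative being the lower, and not ranked at 1.0 kcal/mol or less apart; in the solvent model no structure is relaxed again: reactants and products stand as optimised in the gas phase.

In the gas phase the hydrogen member shows a reaction energy of -58.1 kcal/mol, the trifluoromethyl member one of -59.8 kcal/mol; the trifluoromethyl member's reaction energy is the lower of the two, by 1.7 kcal/mol.

The hydrogen member has a reaction energy of -56.5 kcal/mol in a conductor-like polarizable continuum model of toluene, the trifluoromethyl member one of -58.8 kcal/mol: a difference of 2.3 kcal/mol, and the trifluoromethyl member lies lower.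

The difference, the trifluoromethyl member's reaction energy less the hydrogen member's, is itself a reaction energy: that of a formal exchange, the trifluoromethyl member's reaction run forwards and the hydrogen member's run backwards.

Between the gas phase and the conductor-like model of toluene the shifts in reaction energy are +1.6 kcal/mol for the hydrogen member, +1.0 kcal/mol for the trifluoromethyl member; the difference between the two changes by 0.6 kcal/mol, from -1.7 kcal/mol to -2.3 kcal/mol.

The count for this class covers 60 pairs built from 45 reactions: 0.4 kcal/mol is the median size of a difference's change, 1.9 kcal/mol that of a reaction energy's shift; in eight pairs out of ten the change is 0.6 kcal/mol or less; ranking is possible in the gas phase for 39 pairs: in the conductor-like model of toluene the ranking comes out the same in 37, opposite in none, too close to call in 2; this pair was itself counted.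

If a further pair from the class is to be judged, the difference in the gas phase serves as the estimate in the conductor-like model of toluene, to within 0.6 kcal/mol eight times out of ten; the ranking is kept in 37 of 39 ranked pairs; one reaction energy alone shifts by 1.9 kcal/mol in the median, at least double the 0.4 kcal/mol of a difference; what is measured is the change of medium, not the error of the continuum model.

This pair's own difference changes by 0.6 kcal/mol between the two settings, within the rule's 0.6 kcal/mol; the ranking is the same both times: the trifluoromethyl member lies lower in the gas phase and in the conductor-like model of toluene.

How often such an estimate holds was counted on some computed cases of the class; for further cases it may hold less often.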